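`CC(C)(C)[N+:4](=[CH2:6])[O-:8].C[C:1]#[CH:7]>>CC(C)(C)[N:4]1[CH2:6][CH:7]=[C:1](C)[O:8]1`

`CC(C)(C)[N+:4](=[CH2:6])[O-:8].FC(F)(F)[C:1]#[CH:7]>>CC(C)(C)[N:4]1[CH2:6][CH:7]=[C:1](C(F)(F)F)[O:8]1`

The two reactions shown share their class: either one, taken from left to right as drawn, is a 1,3-dipolar cycloaddition of a nitrone to an alkyne.

One change separates the two structures: the group on C1, a methyl group in the methyl member and a trifluoromethyl group in the trifluoromethyl member. Left-hand side, both members: the same nitrone, with C6 as a methylene end double-bonded to N4, N4 carrying the tert-butyl group and a positive charge, and O8 on N4 carrying a negative charge. Beside it stands the alkyne, C1 triple-bonded to C7, with a hydrogen on C7. Right-hand side, both members: one neutral molecule, a ring of five atoms running N4, C6, C7, C1, O8 and back to N4. Two bonds are new: C6-C7 forms, and O8-C1 forms. C6-N4 drops to a single bond. C7-C1 drops to a double bond. Both formal charges are gone, and nothing in the drawing breaks outright. Now the changed group. On the left-hand side it stands on C1, one end of the triple bond. On the right-hand side it stands on that same C1, now a ring carbon. In each member it sits directly on an atom whose bonds change.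

The four numbers rest on the structures optimised in the gas phase; the level B3LYP-D3(BJ)/def2-SVP and electronic energy are common to the four reaction energies; a difference of 1.0 kcal/mol or less is too close to call; above that, the lower reaction energy is the more negative or less positive one; either member's reaction energy is a difference between the separate, relaxed molecules of the two sides: right-hand side less left-hand side.

In the gas phase the reaction energy of the methyl member is -49.6 kcal/mol and that of the trifluoromethyl member -54.1 kcal/mol; the trifluoromethyl member's reaction energy is the lower of the two, by 4.5 kcal/mol.

For the reaction energy in a conductor-like polarizable continuum model of acetonitrile the calculation returns -44.6 kcal/mol for the methyl member and -49.7 kcal/mol for the trifluoromethyl member; the two differ by 5.1 kcal/mol, with the trifluoromethyl member the lower.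

The difference, the trifluoromethyl member's reaction energy less the methyl member's, is what a formal exchange would cost or give: the trifluoromethyl member's reaction forwards together with the methyl member's backwards.

The step from the gas phase to the conductor-like model of acetonitrile changes the reaction energy of the methyl member by +5.0 kcal/mol and that of the trifluoromethyl member by +4.4 kcal/mol; the difference was -4.5 kcal/mol and becomes -5.1 kcal/mol: a change of 0.6 kcal/mol.

For 301 pairs from 307 reactions of the class, a reaction energy shifts by 5.4 kcal/mol in the median, a difference by 0.4 kcal/mol (sizes only); eight in ten differences change by 1.0 kcal/mol at most; a lower member can be named in the gas phase in 193 pairs: in the conductor-like model of acetonitrile the same member is lower in 174, the other in none, and the call is too close in 19; this pair is part of that count.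

For a pair of the class that was not counted, no correction is applied: the difference in the gas phase is taken over in the conductor-like model of acetonitrile, and eight times out of ten that misses by 1.0 kcal/mol or less; the ranking is kept in 174 of 193 ranked pairs; single reaction energies are shifted at least twice as much, 5.4 kcal/mol against 0.4 kcal/mol in the median; the counts compare one setting with the other and give no verdict on the continuum model.

Carried over unchanged, this pair's difference would be off by 0.6 kcal/mol, within the 1.0 kcal/mol allowed; in the gas phase as in the conductor-like model of acetonitrile, the lower reaction energy belongs to the trifluoromethyl member.

How often such an estimate holds was counted on some computed cases of the class; for further cases it may hold less often.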